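`O=[S:2]1(=O)[CH2:6][C:1](c2ccc(F)cc2)=[C:5](C(F)(F)F)[CH2:9]1`

What becomes of the bonds C6-S2 and C9-S2 in `O=[S:2]1(=O)[CH2:6][C:1](c2ccc(F)cc2)=[C:5](C(F)(F)F)[CH2:9]1>>O=[S:2]=O.Fc1ccc([C:1](=[CH2:6])[C:5](C(F)(F)F)=[CH2:9])cc1`?

The step drawn here, read from left to right, is a cheletropic loss of sulfur dioxide from a 3-sulfolene to a diene.

Both of the bonds you name break: C6-S2 is lost and C9-S2 is lost, and these are the two bonds from S2 to carbon. One reactant molecule gives two product molecules. The reactant, `O=[S:2]1(=O)[CH2:6][C:1](c2ccc(F)cc2)=[C:5](C(F)(F)F)[CH2:9]1`, is a five-membered ring. Going round it from the sulfur, S2 carries two oxygens, each by a double bond, and is bonded to the methylene carbons C6 and C9; C6 is bonded to C1, C9 is bonded to C5, and C1 and C5 are joined by the double bond of the ring. C1 carries a para-fluorophenyl group and C5 carries a trifluoromethyl group, so neither carbon of that double bond bears a hydrogen. The trifluoromethyl group has its three fluorines on one carbon, and the fluorine of the aryl group stands para to C1.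

The first product, `O=[S:2]=O`, is sulfur dioxide: S2 with its two oxygens, bonded to no carbon. The second, `[CH2:6]=[C:1]([C:5](=[CH2:9])C(F)(F)F)c1ccc(F)cc1`, is an open-chain diene whose four-carbon chain runs C6, C1, C5, C9, with C6 and C9 as its methylene ends. Between atoms that were apart on the reactant side, no new bond forms. Within the chain, C6-C1 rises to a double bond and C5-C9 rises to a double bond, while C1-C5 drops to a single bond.

Electronic energies in the gas phase are used throughout; one set of geometries, optimised at B3LYP-D3(BJ)/def2-SVP, serves both levels; a reaction energy is the difference between the separate, relaxed molecules of the two sides.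

For this step the calculation gives a reaction energy of 8.0 kcal/mol at B3LYP-D3(BJ)/def2-SVP and of 12.7 kcal/mol at B3LYP-D3(BJ)/def2-TZVP, a shift of +4.7 kcal/mol.

Among the 493 steps counted for this class, shifts run from +2.3 kcal/mol to +5.6 kcal/mol in eight cases of ten, with a median of +4.1 kcal/mol; this step, one of those counted, lies inside that span.

Given a further step of the class, its reaction energy at B3LYP-D3(BJ)/def2-SVP plus 4.1 kcal/mol stands for the one at B3LYP-D3(BJ)/def2-TZVP; the margin is 1.8 kcal/mol (how far the span above reaches from its median); it is the shift's spread that the margin measures: how near either level comes to the true value is another matter.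

On this step: 8.0 kcal/mol plus 4.1 kcal/mol gives 12.1 kcal/mol, where B3LYP-D3(BJ)/def2-TZVP gives 12.7 kcal/mol, 0.6 kcal/mol away, inside the margin.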